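`CC[C:7](=[O:2])/[CH:1]=[C:6](/C)[O:8][C:9](=O)C(F)(F)F`

The reactant carries an ethyl group on C7, which also bears the ketone oxygen O2, and a methyl group on C6, which bears O8. C1, with its single hydrogen, joins C7 to C6. O8 carries the trifluoroacetyl group, whose carbonyl carbon is C9 and whose other end is a trifluoromethyl group. The step as drawn is `CC[C:7](=[O:2])/[CH:1]=[C:6](/C)[O:8][C:9](=O)C(F)(F)F>>CC/[C:7]([O:2][C:9](=O)C(F)(F)F)=[CH:1]/[C:6](C)=[O:8]`. As drawn, from left to right, this step is a 1,5-shift of an acyl group between the two oxygens of an enol ester of a 1,3-dicarbonyl compound.

O2-C9 forms and O8-C9 breaks. C7-C1 rises to a double bond and C6-O8 rises to a double bond, while O2-C7 drops to a single bond and C1-C6 drops to a single bond.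

The forecaster reasoned that the trifluoromethyl group would activate C9 toward attack by O2. It reasoned that the migrating carbonyl would already sit over the enone and lose little entropy. The forecaster thought that O2 would be a fairly weak nucleophile, and it reasoned that the barrier should therefore stay clear of the lowest values. The forecaster judged that the barrier should stay beneath the range of intermolecular transesterification. For the energy of the whole step, the forecaster reasoned that both sides would be the same type of compound, with ethyl and methyl trading places between the ketone carbon and the enol carbon. It thought that the ethyl group would favour a ketone carbonyl slightly, and it expected a step close to thermoneutral and very slightly uphill.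

What follows is electronic energy at ωB97M-V/def2-TZVP on geometries from B3LYP-D3(BJ)/def2-SVP in the gas phase wherever nothing else is named, with each barrier counted from the reactant at its lowest located minimum. For the saddle point between these two structures, the calculation gives a barrier in electronic energy above the reactant at its lowest located minimum at ωB97M-V/def2-TZVP//B3LYP-D3(BJ)/def2-SVP in the gas phase that comes to 9.1 kcal/mol. On the height of the barrier, the blind forecast of 22.0 kcal/mol for the barrier in electronic energy above the reactant at its lowest located minimum at ωB97M-V/def2-TZVP//B3LYP-D3(BJ)/def2-SVP in the gas phase lies 12.9 kcal/mol over the calculated value.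

Zero-point energy enters next, and the calculation then has a barrier in electronic energy with zero-point energy above the reactant at its lowest located minimum at ωB97M-V/def2-TZVP//B3LYP-D3(BJ)/def2-SVP in the gas phase that comes to 8.8 kcal/mol. For enthalpy it has a barrier in enthalpy above the reactant at its lowest located minimum at ωB97M-V/def2-TZVP//B3LYP-D3(BJ)/def2-SVP in the gas phase that comes to 8.3 kcal/mol. The free energy brings a barrier in free energy (harmonic, 1 atm) above the reactant at its lowest located minimum at ωB97M-V/def2-TZVP//B3LYP-D3(BJ)/def2-SVP in the gas phase that comes to 9.6 kcal/mol. Treating the low modes after Grimme yields a barrier in free energy (low modes after Grimme, 1 atm) above the reactant at its lowest located minimum at ωB97M-V/def2-TZVP//B3LYP-D3(BJ)/def2-SVP in the gas phase that comes to 9.4 kcal/mol.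

The standard state of a free energy for a dissolved species is the reference concentration at which that species is counted, a matter of convention. Under the molar convention, the harmonic treatment yields a barrier in free energy (harmonic, 1 M) above the reactant at its lowest located minimum at ωB97M-V/def2-TZVP//B3LYP-D3(BJ)/def2-SVP in the gas phase that comes to 9.6 kcal/mol. The Grimme treatment there shows a barrier in free energy (low modes after Grimme, 1 M) above the reactant at its lowest located minimum at ωB97M-V/def2-TZVP//B3LYP-D3(BJ)/def2-SVP in the gas phase that comes to 9.4 kcal/mol.

The count also has a second starting point, and there the calculation arrives at a barrier in electronic energy above the minimum at the reactant end of the path at ωB97M-V/def2-TZVP//B3LYP-D3(BJ)/def2-SVP in the gas phase that comes to 9.1 kcal/mol.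

The step closes with a reaction energy of 0.3 kcal/mol in electronic energy between the separate, relaxed molecules of the two sides at ωB97M-V/def2-TZVP//B3LYP-D3(BJ)/def2-SVP in the gas phase. Its path shows a reaction energy of 0.3 kcal/mol in electronic energy between the minima at the two ends of the path at ωB97M-V/def2-TZVP//B3LYP-D3(BJ)/def2-SVP in the gas phase. The geometry method has a reaction energy of 0.5 kcal/mol in electronic energy between the minima at the two ends of the path at B3LYP-D3(BJ)/def2-SVP in the gas phase. The blind forecast of 0.3 kcal/mol for the reaction energy in electronic energy between the separate, relaxed molecules of the two sides at ωB97M-V/def2-TZVP//B3LYP-D3(BJ)/def2-SVP in the gas phase is exactly the calculated value and counts as a hit.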